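Which bonds have to be made and broken in `[CH:2]#[N+:6][CH2-:4].C[C:9](C)=[CH:8]Oc1ccccc1>>C[C:9]1(C)[CH:2]=[N:6][CH2:4][C@H:8]1Oc1ccccc1`? Two bonds form, C2-C9 and C4-C8, and C9-C8 drops to a single bond. As drawn, from left to right, this step is a 1,3-dipolar cycloaddition of a nitrile ylide to an alkene.

Look at the two molecules you start from. What is the ylide `[CH:2]#[N+:6][CH2-:4]`? It is a chain of three heavy atoms: C2 carries one hydrogen and a triple bond to N6, N6 bears the formal positive charge, and C4 is a methylene end with the formal negative charge. And the alkene `C[C:9](C)=[CH:8]Oc1ccccc1`? Its double bond joins C9, which carries two methyl groups, to C8, which carries one hydrogen and the oxygen of a phenoxy group.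

What is new in the product `C[C:9]1(C)[CH:2]=[N:6][CH2:4][C@H:8]1Oc1ccccc1`? You now have a five-membered ring of C2, N6, C4, C8 and C9. N6 and C4 are neutral as drawn, and C4 is a ring methylene. C2 bears one hydrogen and a double bond to N6. C9 bears its two methyl groups and two ring bonds. C8 bears its hydrogen and the phenoxy group, and it is drawn with a defined configuration.

Measured from the separated molecules, the two barriers share one level, B3LYP-D3(BJ)/def2-SVP, which also gave geometries and harmonic frequencies; each gas counts as ideal, 1 atm, 298.15 K; in this class two molecules meet at the saddle point. A Gibbs free energy of activation adds to the electronic barrier the changes in zero-point energy, thermal enthalpy and, times minus the temperature, entropy. This step's barrier: 8.7 kcal/mol in electronic energy, 22.4 kcal/mol in free energy; the correction is +13.7 kcal/mol. +13.0 kcal/mol is the entropy term by itself: where two molecules moved and turned freely, one unit does so at the saddle point, and the rest has become vibration. The median of the corrections over 250 counted steps of this class is +13.2 kcal/mol; between +12.6 kcal/mol and +13.9 kcal/mol lie four of five; the step told here lies inside that range. Adding 13.2 kcal/mol to the electronic barrier of each of these steps gave the one in free energy to within 0.7 kcal/mol in at least four cases in five: the margin to keep. This step's own sum, 21.9 kcal/mol, misses the computed 22.4 kcal/mol by 0.5 kcal/mol: inside the margin.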